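The forecaster thought of a very reactive dipole the moment the structures appeared. Let us put them on the board, left to right: `C=C/[CH:1]=[N+:8](/C)[CH2-:3].CC[C:7]#[CH:4]>>C=C[C@@H:1]1[N:8](C)[CH2:3][CH:4]=[C:7]1CC`.

As drawn, from left to right, this step is a 1,3-dipolar cycloaddition of an azomethine ylide to an alkyne.

Partner A is `C=C/[CH:1]=[N+:8](\[CH2-:3])C`, which bears C1, C3 and N8, and partner B is `[CH:4]#[C:7]CC`, which bears C4 and C7.

We read the drawing slowly. In partner A, N8 carries the formal positive charge and stands between C1 and C3. C3 is a bare methylene end with the formal negative charge, and C1 bears the vinyl group. In partner B, C4 is the terminal carbon of the triple bond, and C7 bears the ethyl group. The product joins C1 to C7 and C3 to C4, so a ring of five atoms closes: C1, N8, C3, C4 and C7. C1-N8 drops to a single bond, and the ring keeps a double bond between C4 and C7.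

Now we follow the forecaster's line of thought. The forecaster reasoned that such an ylide would have frontier orbitals close to those of even a plain alkyne, and that this match should keep the barrier down. The forecaster thought that the vinyl group on C1 and the ethyl group on C7 would push the barrier up somewhat. The forecaster reasoned that two strong sigma bonds would replace weaker pi bonds, and that a charge-separated dipole would be neutralised. The forecaster concluded that such a strongly exothermic step should have an early transition state, with both new bonds still long. The two ends of the dipole were expected to differ. The forecaster judged C3 to be the more nucleophilic end, and it expected that end to attack the terminal carbon C4. C3-C4 should then be the shorter bond at the transition state. The forecaster reasoned that the vinyl group would delocalise the orbital on C1 and that the ethyl group on C7 would get in the way, so C1-C7 should stay the longer of the two.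

Let us turn to the geometry of the saddle point. The optimised structure has C3-C4 measuring 2.31 Å at the transition state.

The forecast of 2.20 Å for C3-C4 is 0.11 Å shorter than the calculated value and counts as a hit.

The other forming bond enters with C1-C7 measuring 2.65 Å.

The forecast of 2.45 Å for C1-C7 is 0.20 Å shorter than the calculated value.

The finished ring carries C3-C4 measuring 1.50 Å at the product end of the path and C1-C7 measuring 1.52 Å.

How far have the bonds come? We need a convention for that: the charges are IAO charges and the bond orders are of Wiberg's kind, in the IAO basis, at B3LYP-D3(BJ)/def2-SVP. Across the forming bonds we find C3-C4 with a bond order of 0.28 at the transition state and C1-C7 with a bond order of 0.16. Among the bonds already present we find C1-N8 with a bond order of 1.27, C7-C4 with a bond order of 2.60 and N8-C3 with a bond order of 1.32. On the scale of each bond's own change, C3-C4 stands at 26% of its change in bond order, and C1-C7 stands at 15% of its change in bond order. The two forming bonds have made 21% of their change in bond order on average, with a synchronicity of 0.76 at the transition state. Along the path the bonds change in one stage. As for where the saddle point sits along the path, the blind forecast that the transition state would be early holds: the transition state is early.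

Now we come to the energies, and we fix the setting for them: the setting, unless another is named: electronic energy, ωB97M-V/def2-TZVP//B3LYP-D3(BJ)/def2-SVP, the gas phase, with a barrier measured from the complex of the two partners. Across the two partners, the gap from the HOMO of partner B to the LUMO of partner A at B3LYP-D3(BJ)/def2-SVP, 6.4 eV, is larger than the gap from the HOMO of partner A to the LUMO of partner B at B3LYP-D3(BJ)/def2-SVP, 5.3 eV. Each partner pays a price in shape, and the electronic distortion energy of partner A at B3LYP-D3(BJ)/def2-SVP in the gas phase, 5.9 kcal/mol, is smaller than that of partner B, 7.0 kcal/mol. Against that price stands an electronic interaction energy of -13.7 kcal/mol between the two distorted partners at the transition state at B3LYP-D3(BJ)/def2-SVP in the gas phase. Closing the ring brings a -76.7 kcal/mol reaction energy in electronic energy between the minima at the two ends of the path at ωB97M-V/def2-TZVP//B3LYP-D3(BJ)/def2-SVP in the gas phase.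

That leaves the height of the step itself, where the calculation arrives at a barrier that comes to 7.1 kcal/mol in electronic energy above the complex of the two partners at ωB97M-V/def2-TZVP//B3LYP-D3(BJ)/def2-SVP in the gas phase.

The blind forecast of 16.0 kcal/mol for the barrier in electronic energy above the complex of the two partners at ωB97M-V/def2-TZVP//B3LYP-D3(BJ)/def2-SVP in the gas phase lies 8.9 kcal/mol over the calculated value.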